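`C[C:1](=[O:7])[N:4](c1ccc(Br)cc1)[SiH3:6]>>C/[C:1]([O:7][SiH3:6])=[N:4]\c1ccc(Br)cc1`

`CC[N:4]([SiH3:6])[C:1](C)=[O:7]>>CC/[N:4]=[C:1](\C)[O:7][SiH3:6]`

The two reactions shown share their class: either one, taken from left to right as drawn, is a 1,3-shift of a silyl group from nitrogen to oxygen.

Same in both members: a methyl group on C1, C1 bonded to both O7 and N4, and a silyl group with its silicon labelled Si6. Left-hand side, for the 4-bromophenyl member and the ethyl member alike: one amide molecule, with the silyl group on the nitrogen N4. Right-hand side, again alike: one silyl imidate, with the silyl group on the oxygen O7.

Bonds, once for both reactions: Si6-O7 is the new bond on the right-hand side, so it forms, and Si6-N4 is gone, so it breaks. N4-C1 rises to a double bond, and C1-O7 drops to a single bond.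

Note to self, the one group that differs is the substituent on N4. In the 4-bromophenyl member it is a benzene ring with bromine para to N4, joined to N4 through a ring carbon. In the ethyl member it is an ethyl group, joined to N4 through its methylene carbon. On both sides of both reactions this group sits on N4 itself, right on an atom whose bonds change.

One definition serves both members: right-hand side less left-hand side, taken between the reactant and the product, each at its lowest located minimum; the same structures, those optimised at B3LYP-D3(BJ)/def2-SVP, are used at both levels; neither the kind of energy nor the medium changes: each number is an electronic reaction energy in the gas phase; a difference of 1.0 kcal/mol or less is too close to call; above that, the lower reaction energy is the more negative or less positive one.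

At B3LYP-D3(BJ)/def2-SVP, 2.5 kcal/mol is computed as the reaction energy of the 4-bromophenyl member, 5.8 kcal/mol as that of the ethyl member; the difference comes to 3.3 kcal/mol, and the lower value belongs to the 4-bromophenyl member.

Taken at B3LYP-D3(BJ)/def2-TZVP, the reaction energy is 0.9 kcal/mol in the 4-bromophenyl member's case and 4.0 kcal/mol in the ethyl member's; the difference comes to 3.1 kcal/mol, and the lower value belongs to the 4-bromophenyl member.

The difference, the ethyl member's reaction energy less the 4-bromophenyl member's, is what a formal exchange would cost or give: the ethyl member's reaction forwards together with the 4-bromophenyl member's backwards.

As the level changes, the 4-bromophenyl member's reaction energy shifts by -1.6 kcal/mol, the ethyl member's by -1.8 kcal/mol; the difference was +3.3 kcal/mol and becomes +3.1 kcal/mol: a change of 0.2 kcal/mol.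

The count for this class covers 244 pairs built from 171 reactions: by size, reaction energies shift by 1.7 kcal/mol in the median and differences change by 0.2 kcal/mol; eight in ten differences change by no more than 0.6 kcal/mol; for the 119 pairs that can be ranked at B3LYP-D3(BJ)/def2-SVP, the ranking at B3LYP-D3(BJ)/def2-TZVP is the same in 104, reversed in none and too close to call in 15; the pairs counted for the class include this pair.

In the case of one more pair from this class, take the difference at B3LYP-D3(BJ)/def2-TZVP to be its value at B3LYP-D3(BJ)/def2-SVP: within 0.6 kcal/mol of that value eight times out of ten; of the 119 ranked pairs the ranking survives in 104; a difference changes by 0.2 kcal/mol in the median, a reaction energy on its own shifts by 1.7 kcal/mol: at least twice as much; what is measured is the change of level, not the error of either level.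

For this pair the rule is off by 0.2 kcal/mol, a miss within the 0.6 kcal/mol that covers eight pairs in ten; the 4-bromophenyl member stays the lower member, at B3LYP-D3(BJ)/def2-SVP and at B3LYP-D3(BJ)/def2-TZVP.

How often such an estimate holds was counted on some computed cases of the class; for further cases it may hold less often.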